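In the diene `[CH2:7]=[CH:8]/[CH:9]=[CH:5]/C` a methyl group sits on C5, while the other terminus, C7, is a plain methylene end. In the dienophile `[CH2:6]=[C:4](Br)C=O` the carbon C4 carries both a bromine atom and an aldehyde group, and C6 is again a methylene end. As drawn, the bonds C7-C6 and C5-C4 are new bonds, and a six-membered carbon ring results in `C[C@H:5]1[CH:9]=[CH:8][CH2:7][CH2:6][C@@:4]1(Br)C=O`. C8-C9 rises to a double bond. C7-C8, C9-C5 and C6-C4 each drop to a single bond. The transition state is endo, with the diene s-cis.

The forecaster reasoned that the aldehyde group and the bromine make the dienophile more reactive, and that the methyl group helps on the side of the diene. It reasoned that such a pair should meet a barrier below that of an unactivated pair. For the reaction energy the forecaster argued that trading two pi bonds for two sigma bonds should release much energy, and it thought that the fully substituted C4 next to the methyl-bearing C5 would trim that gain.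

How high, then, is the saddle point? A convention is needed at this stage: what follows is electronic energy at ωB97M-V/def2-TZVP on geometries from B3LYP-D3(BJ)/def2-SVP in the gas phase wherever nothing else is named, with each barrier counted from the separated molecules. The calculation gives a barrier of 13.8 kcal/mol in electronic energy above the separated molecules at ωB97M-V/def2-TZVP//B3LYP-D3(BJ)/def2-SVP in the gas phase. On this quantity, the blind forecast of 15.5 kcal/mol for the barrier in electronic energy above the separated molecules at ωB97M-V/def2-TZVP//B3LYP-D3(BJ)/def2-SVP in the gas phase came out 1.7 kcal/mol too high, which counts as a hit. The product side enters with a -46.8 kcal/mol reaction energy in electronic energy between the separate, relaxed molecules of the two sides at ωB97M-V/def2-TZVP//B3LYP-D3(BJ)/def2-SVP in the gas phase. The blind forecast of -38.0 kcal/mol for the reaction energy in electronic energy between the separate, relaxed molecules of the two sides at ωB97M-V/def2-TZVP//B3LYP-D3(BJ)/def2-SVP in the gas phase came out 8.8 kcal/mol too high.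

The same saddle point can be quoted in other kinds of energy. With the vibrational ground level included, going from electronic energy to electronic energy with zero-point energy at B3LYP-D3(BJ)/def2-SVP in the gas phase raises the barrier, counted from the separated molecules, by 2.0 kcal/mol. Next in the series, going from electronic energy to enthalpy at B3LYP-D3(BJ)/def2-SVP in the gas phase raises the barrier, counted from the separated molecules, by 1.3 kcal/mol. The free energy at the gas standard state comes out as a barrier of 28.9 kcal/mol in free energy (harmonic, 1 atm) above the separated molecules at ωB97M-V/def2-TZVP//B3LYP-D3(BJ)/def2-SVP in the gas phase. When the low modes are treated after Grimme, the result is a barrier of 29.5 kcal/mol in free energy (low modes after Grimme, 1 atm) above the separated molecules at ωB97M-V/def2-TZVP//B3LYP-D3(BJ)/def2-SVP in the gas phase. The standard state of a free energy for dissolved species is a fixed concentration of one mole per litre for every species, in place of a fixed pressure. Referred to that state, the harmonic value is a barrier of 27.0 kcal/mol in free energy (harmonic, 1 M) above the separated molecules at ωB97M-V/def2-TZVP//B3LYP-D3(BJ)/def2-SVP in the gas phase.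

There remains the starting point of the count. The two partners form a complex ahead of the saddle point, and counting from it yields a barrier of 15.5 kcal/mol in electronic energy above the complex of the two partners at ωB97M-V/def2-TZVP//B3LYP-D3(BJ)/def2-SVP in the gas phase. In free energy the same zero leads to a barrier of 19.4 kcal/mol in free energy (harmonic, 1 M) above the complex of the two partners at ωB97M-V/def2-TZVP//B3LYP-D3(BJ)/def2-SVP in the gas phase. At the level of the geometries, counted from the complex of the two partners the barrier in electronic energy at B3LYP-D3(BJ)/def2-SVP in the gas phase is 4.1 kcal/mol higher than counted from the separated molecules. The depth of the complex is no sharp number here: in a double-zeta basis close partners borrow each other's basis functions, and that lowers both the complex and the transition state by a few kcal/mol against the separated molecules.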